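`CC(=O)/[CH:4]=[N+:9](/C)[O-:1].C/[N:3]=[CH:7]/CC(F)F`

I start with the ring of five atoms in which the bonds change: C4, N9, O1, N3 and C7. Two of them are carbons, two are nitrogens, one is an oxygen. The reaction as drawn is `CC(=O)/[CH:4]=[N+:9](/C)[O-:1].C/[N:3]=[CH:7]/CC(F)F>>CC(=O)[C@H:4]1[N:9](C)[O:1][N:3](C)[C@H:7]1CC(F)F`. As drawn, from left to right, this step is a 1,3-dipolar cycloaddition of a nitrone to an imine. This way round is one of two ways in which these two partners could add; calculation alone does not settle which way such partners take in an experiment.

I take the left partner. C4 carries a hydrogen and the carbonyl group, and it is double-bonded to N9. N9 carries a methyl group and O1. The formal plus charge stands on N9, the formal minus charge on O1. Now the right partner. N3 carries a methyl group and is double-bonded to C7. C7 carries a hydrogen and the difluoroethyl group.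

I compare the two sides. Two bonds form: C4-C7 and O1-N3. C4-N9 drops to a single bond. C7-N3 drops to a single bond. N9-O1 is drawn single on both sides. In the drawn product, C4 is joined to N9 and C7, and O1 sits between N9 and N3. That closes the ring I began with. N9 and N3 both keep their methyl groups, and the formal charges are gone. The transition state has the endo shape, with the carbonyl group on C4 s-trans to the reacting C4-N9 double bond.

I want the place of that transition state on the path and the height of the climb. I fix my terms for the numbers. Here the level is B3LYP-D3(BJ)/def2-SVP in the gas phase, energies are told in electronic energy and a barrier is measured from the complex of the two partners, save where something else is named. By bond order is meant the Wiberg bond order in the IAO basis, by charge the IAO charge.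

I put my eye on C4-C7 and O1-N3. 50% into the stretch of the path in which the bonds change, the electronic energy at B3LYP-D3(BJ)/def2-SVP in the gas phase stands at 30.6 kcal/mol above the complex of the two partners; C4-C7 is 1.95 Å long (bond order 0.48), O1-N3 is 2.19 Å long (0.29).

Where does the transition state lie? The transition state is reached at 55% of the stretch of the path in which the bonds change.

How high is the climb through the ring of C4, N9, O1, N3 and C7? It comes out as a barrier of 31.0 kcal/mol above the complex of the two partners, in electronic energy at B3LYP-D3(BJ)/def2-SVP in the gas phase. Beside it stands a barrier of 33.6 kcal/mol above the complex of the two partners, in electronic energy at ωB97M-V/def2-TZVP//B3LYP-D3(BJ)/def2-SVP in the gas phase.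

How far have C4-C7 and O1-N3 come at the transition state? Early or late is judged here by the bond orders: on average the two forming bonds have come 50% of their way at the transition state (early under 40%, late over 60%), which makes it central; the place on the way, in per cent of the stretch, is a second measure. The path has a single stage.

I look once more at C4-C7 and O1-N3. 98% into the stretch of the path in which the bonds change, the electronic energy at B3LYP-D3(BJ)/def2-SVP in the gas phase stands at 19.9 kcal/mol above the complex of the two partners; C4-C7 is 1.58 Å long (bond order 0.92), O1-N3 is 1.60 Å long (0.82).

From the point at 98% of that stretch the energy has 4.3 kcal/mol yet to fall to the minimum at the product end of the path. The whole step carries a reaction energy of 15.6 kcal/mol between the minima at the two ends of the path, in electronic energy at B3LYP-D3(BJ)/def2-SVP in the gas phase.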